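Exam question: trace the step `CC1(C)CC(=O)[N-:8][N+:2]1=[CH2:1].C[N:7]=[CH2:5]>>CC1(C)CC(=O)[N:8]2[N:2]1[CH2:1][N:7](C)[CH2:5]2` along its path from the reactant end to the product end.

Start with the structures as drawn. The dipole on the left is a ring of five atoms. In it, N2 carries the formal positive charge and is joined by a double bond to C1, a methylene end outside the ring. N2 also stands next to the ring carbon with the two methyl groups. N8, the ring neighbour of N2, carries the formal negative charge and stands next to the carbonyl group. The partner imine has a methyl group on N7 and a methylene end at C5, with a double bond between N7 and C5. Neither C1 nor C5 bears any group other than its two hydrogens.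

Comparing the two sides of the drawing, two bonds must form: C1-N7 and N8-C5. C1-N2 drops to a single bond. N7-C5 drops to a single bond. The atoms N8, N2, C1, N7 and C5 then make up a new ring, which shares N2 and N8 with the old one.

The step drawn here, read from left to right, is a 1,3-dipolar cycloaddition of an azomethine imine to an imine.

Unless something else is named, an energy here is an electronic energy at B3LYP-D3(BJ)/def2-SVP in the gas phase and a barrier is counted from the complex of the two partners. The charges are IAO charges and the bond orders are of Wiberg's kind, in the IAO basis.

The pairs to look at are C1 with N7 and N8 with C5: at 1% of the stretch of the path in which the bonds change, the electronic energy at B3LYP-D3(BJ)/def2-SVP in the gas phase is 4.9 kcal/mol above the complex of the two partners, with C1-N7 at 2.76 Å (bond order 0.04), N8-C5 at 2.59 Å (0.07). Along the path the bonds change in one stage.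

Where, on the way to C1-N7 and N8-C5, does the transition state lie? 55% of the stretch of the path in which the bonds change lies before the transition state. What lengths and bond orders do C1-N7 and N8-C5 have at the transition state? At 55% of the stretch of the path in which the bonds change, the electronic energy at B3LYP-D3(BJ)/def2-SVP in the gas phase is 16.0 kcal/mol above the complex of the two partners, with C1-N7 at 2.00 Å (bond order 0.45), N8-C5 at 2.10 Å (0.39). How far have C1-N7 and N8-C5 come at that point? Early or late is judged here by the bond orders: on average the two forming bonds have come 42% of their way at the transition state (early under 40%, late over 60%), which makes it central; the place on the way, in per cent of the stretch, is a second measure. The transition state that closes C1-N7 and N8-C5 is exo.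

How high is the barrier to closing C1-N7 and N8-C5? The calculation gives a barrier of 16.0 kcal/mol above the complex of the two partners, in electronic energy at B3LYP-D3(BJ)/def2-SVP in the gas phase, and beside it a barrier of 17.2 kcal/mol above the complex of the two partners, in electronic energy at ωB97M-V/def2-TZVP//B3LYP-D3(BJ)/def2-SVP in the gas phase.

Now C1-N7 and N8-C5 once more: at 97% of the stretch of the path in which the bonds change, the electronic energy at B3LYP-D3(BJ)/def2-SVP in the gas phase is 12.2 kcal/mol below the complex of the two partners, with C1-N7 at 1.51 Å (bond order 0.95), N8-C5 at 1.57 Å (0.90). The path goes on beyond the point at 97% of that stretch: the energy there is still 12.8 kcal/mol above the minimum at the product end of the path. Over the step as drawn, the calculation finds a reaction energy that comes to -25.0 kcal/mol between the minima at the two ends of the path, in electronic energy at B3LYP-D3(BJ)/def2-SVP in the gas phase.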